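Student: How do I judge, from the structures alone, how high the barrier of this four-centre addition is and where its transition state sits?

Here is the problem as it is set. Take the step `N[C:3](=O)[OH:1].C[CH:2]=[CH2:8]>>C[C@H:2]([OH:1])[CH2:8][C:3](N)=O`, in which `NC(=O)O` and `C=CC` give the single product `C[C@H](O)CC(N)=O`. For the convention, what follows is electronic energy at B3LYP-D3/TZVP in the gas phase wherever nothing else is named, with each barrier counted from the separate reactants, each as the data set optimised it on its own. The energies are the RGD1 data set's own, at B3LYP-D3/TZVP; the set assigned the saddle point to this reaction with a trained classifier and reports no path followed from it at a DFT level; bond orders and charges are ours, at B3LYP-D3(BJ)/def2-SVP on the data set's geometries. Wanted are the height of the barrier and the position of the transition state between the two sides.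

Begin with the drawn structures. In the reactants, C3 is the carbonyl carbon; it carries an amino group and the hydroxyl oxygen O1. C2 and C8 are the two carbons of the double bond, C2 bearing the methyl group and C8 being the methylene end. In the product, O1 sits on C2 and C3 sits on C8. So C8-C3 forms, C2-O1 forms, C3-O1 breaks, and C2-C8 drops to a single bond. The four reacting atoms C3, O1, C2 and C8 close a ring of four at the saddle point.

How high is the barrier? The forecaster reasoned that four bonds partly made or broken in so small a ring would overlap poorly. It reasoned further that no wider ring and no proton relay could help within this one step, so the barrier should be high. The forecaster thought that the amino group on C3 should make C3 a poorer partner for C8 and, mistakenly, that it should strengthen the bond to O1; in fact its donation into the carbonyl competes with that of O1 and lessens that bond's double-bond character. The methyl group on C2 was expected to help only weakly, by supporting positive character there. For this case the calculation gives a barrier of 52.5 kcal/mol in electronic energy at B3LYP-D3/TZVP in the gas phase (above the separate reactants, each as the data set optimised it on its own). On the height of the climb: the blind forecast of 62.0 kcal/mol for the barrier in electronic energy at B3LYP-D3/TZVP in the gas phase (above the separate reactants, each as the data set optimised it on its own) came out 9.5 kcal/mol too high.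

What lies on the other side? The calculation gives a reaction energy of -19.7 kcal/mol in electronic energy at B3LYP-D3/TZVP in the gas phase (between the molecules of the two sides, each as the data set optimised it on its own). For the way back it gives a 72.2 kcal/mol reverse barrier in electronic energy at B3LYP-D3/TZVP in the gas phase (above the product as the data set optimised it on its own).

What does the ring look like at the saddle point? The forecaster expected the breaking bond from C3 to O1 to be stretched yet still clearly interacting. It expected the new contact from O1 to C2 to be somewhat longer than that. The calculated saddle point shows 1.86 Å for C8-C3 and 2.02 Å for C2-O1 and 1.66 Å for C3-O1 at the transition state. On the forming carbon-oxygen contact: the forecast of 2.02 Å for C2-O1 came out exactly right, which counts as a hit. On the breaking one: the forecast of 1.92 Å for C3-O1 came out 0.26 Å too long.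

How far has each bond come? A word on the quantities: the charges are IAO charges and the bond orders are of Wiberg's kind, in the IAO basis, at B3LYP-D3(BJ)/def2-SVP on the data set's geometries. On the two forming bonds: C8-C3 has made 54% of its change in bond order at the transition state, and C2-O1 has made 34% of its change in bond order. For the breaking bond, C3-O1 has made 42% of its change in bond order. The former double bond appears as C2-C8 with a bond order of 1.31. Comparing the two new bonds, at the transition state, C8-C3 is further along than C2-O1. The charges in the ring are 0.54 e on C3 at the transition state, -0.59 e on O1 and -0.37 e on C8. The remaining ring atom carries 0.10 e on C2.

Where does that place the saddle point? For the ring as a whole, on average the three forming and breaking bonds stand at 43% of their change in bond order. On its position, the transition state is central.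

The answer: a barrier of 52.5 kcal/mol in electronic energy at B3LYP-D3/TZVP in the gas phase (above the separate reactants, each as the data set optimised it on its own); a central transition state. A second calculation, at the more reliable ωB97M-V/def2-TZVP//B3LYP-D3(BJ)/def2-SVP and with each molecule at its lowest located minimum, gives this step a forward barrier of 63.4 kcal/mol.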